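As drawn in `C[C@@:4]12C[C@@H](C(F)(F)C(F)(F)F)[C@@H:9]([N:3]=[N:1]1)[N:5]=[N:6]2>>C[C:4]1=[N:1][N:3]=[CH:9][C@H](C(F)(F)C(F)(F)F)C1.[N:5]#[N:6]`, C4 of the reactant carries a methyl group and C9 carries a hydrogen. Three links run between these two carbons. Two of them are nitrogen pairs, N1 with N3 and N6 with N5, each pair joined by a double bond, with N1 and N6 on C4 and with N3 and N5 on C9. The third link is a two-carbon chain: a methylene carbon on C4 and, on C9, a carbon that carries one hydrogen and a pentafluoroethyl group. C4, C9 and the carbon with the fluorinated group are the three stereocentres of the reactant as drawn. Two bonds break in this step, C4-N6 and N5-C9, and this releases the N5 and N6 pair as a free molecule of dinitrogen, in which N6-N5 rises to a triple bond. In the remaining nitrogen link, C4-N1 rises to a double bond, C9-N3 rises to a double bond and N3-N1 drops to a single bond. C4 and C9 now each have three neighbours, one of them a doubly bonded nitrogen. The organic product is a six-membered ring of four carbons and two adjacent nitrogens. Of this reaction's class 49 reactions are computed by us and summarised on a card (the numbers of one class's reactions, counted together); each is, as drawn, a retro-Diels-Alder loss of dinitrogen from the bridged adduct of an azine and an alkene or allene; these reactions all start from the adduct of 3-methyl-1,2,4,5-tetrazine, pyridazine or a 1,2,4-triazine, and a monosubstituted alkene, an (E)-1,2-disubstituted alkene, a 1,1-disubstituted or trisubstituted alkene, or a cyclopropene; each holds 14 to 17 non-hydrogen atoms in all. Electronic energies throughout, at ωB97M-V/def2-TZVP//B3LYP-D3(BJ)/def2-SVP in the gas phase; barriers are measured from the minimum at the reactant end of the path. The card's barriers: median 11.2 kcal/mol; eight in ten from 9.3 kcal/mol to 12.3 kcal/mol. As an estimate for a member left out, the median of the others has a mean absolute error of 1.3 kcal/mol; for 88% of the members it lies within two kcal/mol. For this reaction the estimate, the median of the other members, is 10.9 kcal/mol. This reaction's own calculation finds a barrier of 12.3 kcal/mol. Against the card's middle eight tenths this barrier lies at the span's upper edge, within 0.1 kcal/mol of that end. By 1.4 kcal/mol the estimate is too low: a miss about as large as the card's mean error, 1.3 kcal/mol. Of the two breaking bonds the card counts, in each reaction, the shorter and the longer; at the saddle point, the shorter breaking bond (N5-C9 here): between 1.77 Å and 1.82 Å in eight of ten of the card's reactions, 1.80 Å by the card's estimate, 1.81 Å in the calculation; the longer breaking bond (C4-N6 here): between 1.81 Å and 1.86 Å in eight of ten of the card's reactions, 1.83 Å by the card's estimate, 1.82 Å in the calculation.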